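`C[C:1](C[CH:4]([NH2:7])[CH:8](C)C)=[O:2]`

Which bonds have to be made and broken among C1, O2, C4, N7, C8 and H7 in `C[C:1](C[CH:4]([NH2:7])[CH:8](C)C)=[O:2]>>[H]/[N:7]=[CH:4]/C[C:1](C)([OH:2])[CH:8](C)C`?

The steps classed with this one are steps that start from one molecule, taken from a public data set and computed anew; they share one pattern of bonds with it: a carbon-carbon bond forms, a hydrogen-oxygen bond forms, a carbon-carbon bond breaks, a hydrogen-nitrogen bond breaks, a carbon-nitrogen single bond becomes a double bond and a carbon-oxygen double bond becomes a single bond. For the class it counts which bonds change and which of them share an atom, nothing else in the molecule; no member has more than 10 non-hydrogen atoms.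

What is the starting molecule? It is an open-chain amino ketone. The carbonyl carbon C1 bears a methyl group, O2 and a methylene group, and that methylene group links C1 to C4. C4 bears one hydrogen, the amino nitrogen N7 and C8, the methine carbon of an isopropyl group. H7 is one of the two hydrogens on N7.

Which bonds change? C4-C8 breaks and C8-C1 forms: the isopropyl group passes from C4 to C1. N7-H7 breaks and O2-H7 forms: H7 passes from N7 to O2. C4-N7 rises to a double bond and C1-O2 drops to a single bond. At the saddle point the reacting atoms C1, O2, H7, N7, C4 and C8 form a ring of six atoms.

What is new in the product? C1 is now the carbon of a tertiary alcohol, bearing O2 as its hydroxyl group beside the isopropyl group, the methyl group and the methylene group. C4 is an imine carbon with one hydrogen, and N7 bears one hydrogen.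

Both barriers are electronic energies in the gas phase, counted from the minimum at the reactant end of the path, on geometries from B3LYP-D3(BJ)/def2-SVP.

+0.4 kcal/mol: by so much this step's barrier moves from M06-2X/def2-TZVP, 74.1 kcal/mol, to ωB97M-V/def2-TZVP, 74.5 kcal/mol. The 60 steps of its class computed alike show +0.2 kcal/mol in the median for that change, eight of ten between -0.9 kcal/mol and +2.9 kcal/mol: this step lies inside that span. In the median the class hardly moves, by +0.2 kcal/mol: what matters is the allowance; for a next step computed alike expect the barrier at ωB97M-V/def2-TZVP within 2.7 kcal/mol of its barrier at M06-2X/def2-TZVP plus the class's median: it held in eight of ten or more of these steps. Taken as it is, this step's barrier at M06-2X/def2-TZVP misses the one at ωB97M-V/def2-TZVP by 0.4 kcal/mol; the class's median added gives a sum of 74.3 kcal/mol, 0.2 kcal/mol away: within the allowance. The 60 steps counted include this step.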